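Here is the step as drawn, and the groups on the reacting atoms can be read straight off it: `N#Cc1ccc([C@H:2]([CH:5]=[CH2:1])[O:9][C:7](C(Cl)(Cl)Cl)=[NH:8])cc1>>N#Cc1ccc(/[CH:2]=[CH:5]\[CH2:1][NH:8][C:7](C(Cl)(Cl)Cl)=[O:9])cc1`. As drawn, from left to right, this step is a [3,3]-sigmatropic rearrangement of an allylic imidate to an amide (the Overman type).

C2 is the stereocentre of the reactant. It carries one hydrogen, O9, the vinyl group made of C5 and C1, and a benzene ring with a cyano group para to the point of attachment. C5 bears one hydrogen and is double-bonded to C1, the terminal methylene carbon. Beyond O9 stands C7, which carries a trichloromethyl group and is double-bonded to N8, and N8 bears one hydrogen.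

One bond forms and one breaks outright: N8-C1 forms, joining the nitrogen to the far end of the vinyl group, and O9-C2 breaks. Within the imidate unit, C7-O9 rises to a double bond and N8-C7 drops to a single bond. Within the allyl unit, C2-C5 rises to a double bond and C5-C1 drops to a single bond. At the saddle point the reacting atoms form a ring of six atoms, a chair.

What is new in the product is the amide, with N8 bonded to C1 and O9 as its carbonyl oxygen, and the alkene at C2, which now bears the cyano-substituted ring cis to C1 as drawn and is no longer a stereocentre.

Geometries from B3LYP-D3(BJ)/def2-SVP; on them electronic energies in the gas phase, barriers from the reactant at its lowest located minimum. This step's barrier reads 27.7 kcal/mol at B3LYP-D3(BJ)/def2-SVP and 28.0 kcal/mol at B3LYP-D3(BJ)/def2-TZVP, a move by +0.3 kcal/mol. For that change the class's median is -1.4 kcal/mol over 211 steps computed alike; eight of ten lie between -2.4 kcal/mol and 0.0 kcal/mol; this step lies over the upper end of that span. Add the class's median to a barrier at B3LYP-D3(BJ)/def2-SVP: in eight of ten or more of these steps the sum lay within 1.4 kcal/mol of the barrier at B3LYP-D3(BJ)/def2-TZVP; on a next step of the class allow for as much. Taken as it is, this step's barrier at B3LYP-D3(BJ)/def2-SVP misses the one at B3LYP-D3(BJ)/def2-TZVP by 0.3 kcal/mol; with the median added it reads 26.3 kcal/mol and misses by 1.7 kcal/mol: outside the allowance; for this one step adding the median widens the miss. This step is itself among the 211 steps counted. With the geometries unchanged, a better level, ωB97M-V/def2-TZVP, gives this step a barrier of 36.0 kcal/mol.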